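This case begins with what a forecaster had in hand: the drawn structures of the substrate, the pyridone and the two products, the list of bonds that change, the level, the medium and the quantities asked for. It had no energy, no length and no other number from the calculation. The reaction as drawn is `[H]/N=C1\N[C@H]([C@@H](C[C@@H]2C=C(C)C(=O)O2)[C@](OCC(F)(F)F)([O-:4])[NH+:6]2CCCC2)CN1C[C@H](O)CCO.c1cc[nH:9][c:2](=[O:7])c1>>[H]/N=C1\N[C@H]([C@@H](C[C@@H]2C=C(C)C(=O)O2)[C@](OCC(F)(F)F)([OH:4])[N:6]2CCCC2)CN1C[C@H](O)CCO.c1cc[n:9][c:2]([OH:7])c1`. In kind, the step is a proton relay via 2-pyridone that turns a zwitterionic tetrahedral adduct into the neutral one. In the substrate, O4 bears a formal negative charge and N6 a formal positive charge. Both atoms are bonded to one carbon, which also bears the trifluoroethoxy group, and N6 belongs to a five-membered ring. H6 sits on N6. In the pyridone, H9 sits on N9, and O7 is double-bonded to C2. Between the two sides, O4-H9 and H6-O7 form, while N6-H6 and N9-H9 break.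

The forecaster reasoned that a charge-separated adduct would be very unfavourable in the gas phase. Removing the charges should be strongly downhill, although the forecaster assumed that the pyridone should pay a small tautomerisation penalty, probably mistakenly, since in the gas phase the free hydroxy tautomer is slightly the more stable. The forecaster argued that the heavy atoms would be held close together before any proton moved. Little reorganisation should then be needed. Zero-point loss of the two stretching modes at the saddle point should reduce the barrier further. The forecaster therefore expected a low barrier.

For the geometry, the forecaster reasoned that the alkoxide would be the strongest base present. It should pull H9 first. At the transition state, H9 should be largely over on O4. O7 should then be basic enough to strip H6 from N6. The forecaster concluded that the saddle point should correspond mainly to the motion of H6. N6-H6 should be moderately stretched there. N9-H9 should be stretched further, because that proton should go first.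

Now the calculation. OrbMol v2 (a neural network potential) gave energies and geometries. Counting starts at the path's first minimum, in gas-phase free energy (298 K and 1 atm, low modes after Grimme); at the reactant end the molecules lie together as one complex. The energy of the overall step is the natural place to begin, with a reaction energy that comes to -2.0 kcal/mol from one end of the path to the other, the products staying together as one complex. At this level, and from complex to complex, the step is less downhill than the forecaster expected. The same step has a 1.7 kcal/mol barrier. The blind guess of 4.0 kcal/mol for the barrier proved 2.3 kcal/mol too high. Only one starting conformer and arrangement of the partners was followed.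

The geometry comes next. For the two bonds that form, H6-O7 in the transition structure, 1.48 Å, is longer than O4-H9, 1.14 Å. Next come O4-H9 measuring 0.99 Å at the product end and H6-O7 measuring 0.99 Å at the product end. The Wiberg bond orders were computed with GFN2-xTB. The two bonds that form appear as O4-H9 with a bond order of 0.50 at the saddle and H6-O7 with a bond order of 0.20. The two bonds that break appear as N6-H6 with a bond order of 0.68 and N9-H9 with a bond order of 0.36. These orders put H9 in mid-transfer and H6 still mostly on N6, against the guess that the saddle point would correspond mainly to the motion of H6. In the pyridone, the calculation reports O7-C2 with a bond order of 1.36.

The lengths of the breaking bonds remain. The ammonium side of the relay has N6-H6 of length 1.04 Å at the path's reactant end and N6-H6 measuring 1.10 Å at the saddle point. The guess of 1.22 Å for N6-H6 ended up 0.12 Å too long. The pyridone side has N9-H9 at 1.05 Å at the path's reactant end and N9-H9 measuring 1.35 Å in the transition state. The guess of 1.40 Å for N9-H9 proved 0.05 Å too long. The potential imitates ωB97M-V/def2-TZVPD. A correction fitted to DFT on steps of this kind lowered the energy of the saddle point by three tenths of a kcal/mol.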